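`[H]/[N:1]=[CH:5]/[CH:2]=[CH:4]\C.[CH4:3]`

Bonds to make are C4-C3 and N1-H3, the bond to break is C3-H3, all in this step: `[H]/[N:1]=[CH:5]/[CH:2]=[CH:4]\C.[CH4:3]>>C[CH:4](/[CH:2]=[CH:5]\[NH2:1])[CH3:3]`. A carbon-carbon bond forms, a hydrogen-nitrogen bond forms, a carbon-hydrogen bond breaks, a carbon-carbon single bond becomes a double bond, a carbon-carbon double bond becomes a single bond and a carbon-nitrogen double bond becomes a single bond: this step and the other members of its class, steps that start from two molecules, taken from a public data set and computed anew, share this pattern of bonds. Of a structure only the changing bonds, and which of them have an atom in common, decide on membership; 9 non-hydrogen atoms is the largest member's size. The first reactant is an open chain: N1 is double-bonded to C5, C5 is single-bonded to C2, and C2 is double-bonded to C4. N1 bears one hydrogen, C5 and C2 bear one hydrogen each, and C4 bears one hydrogen and a methyl group. The partner is methane, with C3 as its carbon and H3 as the one of its four hydrogens that reacts. No formal charge stands on any atom of either molecule. C3-H3 breaks: H3 goes to N1, where N1-H3 forms, and C3 goes to C4, where C4-C3 forms. Inside the chain, N1-C5 drops to a single bond, C2-C5 rises to a double bond and C4-C2 drops to a single bond. At the saddle point the reacting atoms form a ring of six atoms: N1, C5, C2, C4, C3 and H3. New in the product: N1 bears two hydrogens, the former H3 among them, and C4 bears two methyl groups and one hydrogen, with C3 as the carbon of the new methyl group. Counted from the separated molecules: electronic energies, gas phase, geometries from B3LYP-D3(BJ)/def2-SVP throughout. Between M06-2X/def2-TZVP and ωB97M-V/def2-TZVP this step's barrier moves by +1.0 kcal/mol: from 53.8 kcal/mol to 54.8 kcal/mol. Its class, 51 steps computed alike, has a median of +0.7 kcal/mol for that change, with eight of ten from -0.1 kcal/mol to +1.1 kcal/mol: this step lies inside that span. The class moves by +0.7 kcal/mol in the median, by less than its allowance; on a single step the median may help or not; what carries over to a next step computed alike is the barrier at M06-2X/def2-TZVP plus the class's median, with an allowance of 0.8 kcal/mol, as an estimate of the barrier at ωB97M-V/def2-TZVP: the sum lay that near in eight of ten or more of the steps counted. Taken as it is, this step's barrier at M06-2X/def2-TZVP misses the one at ωB97M-V/def2-TZVP by 1.0 kcal/mol; once the median is added the distance is 0.3 kcal/mol (the sum: 54.5 kcal/mol): within the allowance. The 51 steps counted include this step.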